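Which bonds have to be made and which broken between the labelled atoms? Read them off the reaction as drawn: `C[Si](C)(C)C/C=[C:7]1/[CH2:2][C:9](=O)[O:6]1>>C[Si](C)(C)CC=[C:7]=[O:6].O=[C:9]=[CH2:2]`. The step drawn here, read from left to right, is a [2+2] cycloreversion of a 4-alkylidene beta-lactone to two ketenes.

Take the reactant, `C[Si](C)(C)C/C=[C:7]1/[CH2:2][C:9](=O)[O:6]1`, and walk around its ring. The ring has four atoms: C7, C2, C9 and O6, with O6 joined back to C7. What sits on each of them? C2 is a methylene carbon with two hydrogens, bonded to C7 and C9. C9 carries a carbonyl oxygen outside the ring and is bonded to C2 and O6. O6 is the ring oxygen, and it has only its two ring bonds, to C9 and C7. C7 bears no hydrogen. Besides its ring bonds to C2 and O6, it has a double bond to a carbon outside the ring. That outer carbon bears one hydrogen and a methylene group, and the methylene group carries the trimethylsilyl group.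

How many bonds have to break? Two, on opposite sides of the ring: C2-C7 breaks and C9-O6 breaks. Does a bond form between atoms that were apart? None does. The two remaining ring bonds change instead: C2-C9 rises to a double bond, and O6-C7 rises to a double bond.

What do you have at the end? The ring is gone and two molecules stand in its place, `C[Si](C)(C)CC=[C:7]=[O:6]` and `O=[C:9]=[CH2:2]`. C7 now bears two double bonds, one to O6 and one to the outer carbon. C9 bears two double bonds as well, one to C2 and one to its carbonyl oxygen.

Geometries from B3LYP-D3(BJ)/def2-SVP; on them electronic energies in the gas phase, barriers from the reactant at its lowest located minimum. At M06-2X/def2-TZVP this step's barrier is 50.8 kcal/mol, at ωB97M-V/def2-TZVP 51.4 kcal/mol: a move by +0.6 kcal/mol. That move has a median of +0.5 kcal/mol in its class (55 steps computed alike) and runs from +0.1 kcal/mol to +1.0 kcal/mol in eight of ten: this step lies inside that span. The class's median move, +0.5 kcal/mol, is small: what counts on a next step of this class computed alike is the allowance: the barrier at M06-2X/def2-TZVP with the median added came within 0.5 kcal/mol of the barrier at ωB97M-V/def2-TZVP in eight of ten or more of these steps. This step's own sum, 51.3 kcal/mol, misses its barrier at ωB97M-V/def2-TZVP by 0.1 kcal/mol: within the allowance; without the median added the miss is 0.6 kcal/mol; this step is one of the 55 steps counted.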